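The forecaster had only the structures, the bonds that change, the level, the medium and the question asked; no number of the calculation reached it. The case under discussion is `FC(F)(F)[C:6]([CH:4]=[CH2:1])=[CH2:8].C[C:7](C=O)=[CH2:5]>>C[C@@:7]1(C=O)[CH2:8][C:6](C(F)(F)F)=[CH:4][CH2:1][CH2:5]1`. The step drawn here, read from left to right, is a Diels-Alder reaction. Partner A is `[CH2:1]=[CH:4][C:6](=[CH2:8])C(F)(F)F`, which bears C1, C4, C6 and C8, and partner B is `[CH2:5]=[C:7](C)C=O`, which bears C5 and C7.

The drawing alone settles a good deal. C1-C5 and C8-C7 are the two bonds that form, and they close a six-membered ring in the product. C4-C6 rises to a double bond, while C1-C4, C6-C8 and C5-C7 each drop to a single bond. The trifluoromethyl group stands on C6, and C8 is the methylene end next to it. C7 bears a methyl group and the formyl group, and C5 is a bare methylene end. The saddle point treated here is exo, with formyl as the reference group, and s-cis at the carbonyl group on C7. What the drawing cannot supply is a height for the barrier, a length for either forming bond, or a position for the saddle point along the path.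

The forecaster reasoned that the trifluoromethyl group would drain density from partner A. It reasoned that partner B would pull density in the same direction, and that the orbital match would be weak. The forecaster expected a barrier above that of a plain diene with the same kind of partner. It reasoned that C7 would be the less reactive terminus, since it bears both the methyl and the formyl group. C5 should be the natural site of attack as a bare methylene. The forecaster expected C1-C5 to be the shorter of the two forming bonds at the transition state. It thought that C8 would have to approach a quaternary centre, and that this would keep C8-C7 long. The forecaster concluded that the transition state would be central.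

The first matter is the height of the barrier. The level is PBE0-D3(BJ)/def2-TZVP//B3LYP-D3(BJ)/def2-SVP in the gas phase, the energies are given in electronic energy and a barrier is counted from the separated molecules, unless something else is named. The barrier in electronic energy above the separated molecules in the gas phase, always with the saddle point and the minima on both sides as optimised at B3LYP-D3(BJ)/def2-SVP, comes to 10.6 kcal/mol at B3LYP-D3(BJ)/def2-SVP, 14.8 kcal/mol at B3LYP-D3(BJ)/def2-TZVP, 15.5 kcal/mol at M06-2X/6-311+G(d,p), 14.6 kcal/mol at ωB97X-D/def2-SVP and 11.9 kcal/mol at PBE0-D3(BJ)/def2-TZVP. The blind forecast of 20.0 kcal/mol for the barrier in electronic energy above the separated molecules at PBE0-D3(BJ)/def2-TZVP//B3LYP-D3(BJ)/def2-SVP in the gas phase lies 8.1 kcal/mol over the calculated value.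

The medium can be examined next. Going from the gas phase to the SMD (solvation model based on density) continuum model of acetonitrile at B3LYP-D3(BJ)/def2-SVP, in electronic energy, moves the barrier, counted from the separated molecules, by 0.6 kcal/mol: the two values count as about the same. With toluene in its place, going from the gas phase to the SMD (solvation model based on density) continuum model of toluene at B3LYP-D3(BJ)/def2-SVP, in electronic energy, moves the barrier, counted from the separated molecules, by 0.2 kcal/mol: the two values count as about the same.

What does it cost to bring the two partners to the geometry of the saddle point? The electronic distortion energy of partner A at B3LYP-D3(BJ)/def2-SVP in the gas phase, 16.8 kcal/mol, is larger than that of partner B, 12.5 kcal/mol. Opposite these costs stands an electronic interaction energy of -18.6 kcal/mol between the two distorted partners at the transition state at B3LYP-D3(BJ)/def2-SVP in the gas phase. The step as a whole ends at a reaction energy of -49.7 kcal/mol at PBE0-D3(BJ)/def2-TZVP//B3LYP-D3(BJ)/def2-SVP in the gas phase, in electronic energy, between the separate, relaxed molecules of the two sides.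

The geometry of the saddle point comes now, one forming bond at a time. The optimised structure has C1-C5 at 2.09 Å at the transition state; the forecast of 2.15 Å for C1-C5 is 0.06 Å longer than the calculated value and counts as a hit. The other new bond appears as C8-C7 at 2.53 Å, and the forecast of 2.55 Å for C8-C7 is 0.02 Å longer than the calculated value and counts as a hit. The finished ring has C1-C5 at 1.54 Å at the product end of the path and C8-C7 at 1.56 Å.

Lengths alone leave open how far each bond has travelled, and bond orders address that question. The bond orders are of Wiberg's kind, in the IAO basis, at B3LYP-D3(BJ)/def2-SVP. Along the path the bonds change in one stage. The forming bonds carry a bond order of 0.44 for C1-C5 at the transition state and a bond order of 0.23 for C8-C7, and the pair has a synchronicity of 0.70 at the transition state. Within partner A the same structure shows a bond order of 1.31 for C4-C6 at the transition state, a bond order of 1.47 for C1-C4 and a bond order of 1.55 for C6-C8. Partner B contributes a bond order of 1.43 for C5-C7. C1-C5 has covered 44% of the way to its product bond order, and C8-C7 has covered 24% of the way to its product bond order. The two forming bonds have made 34% of their change in bond order on average. On the position of the saddle point along the path, the blind forecast that the transition state would be central does not hold: the saddle point is early.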